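What bonds change when `C[CH:3]=[N+:6]=[N-:2].CC/[CH:7]=[CH:5]/C=O>>CC[C@H:7]1[N:2]=[N:6][C@H:3](C)[C@@H:5]1C=O` is read from left to right, and what barrier does the step have? Two bonds have to be made, C3-C5 and N2-C7, and two drawn double bonds give way to single ones: C3-N6 drops to a single bond and C5-C7 drops to a single bond. The step drawn here, read from left to right, is a 1,3-dipolar cycloaddition of a diazo compound to an alkene. The first molecule on the left is diazoethane. Its carbon C3 carries a methyl group and one hydrogen and is doubly bonded to the central nitrogen N6, which has the formal positive charge; N6 is doubly bonded in turn to the terminal nitrogen N2, which has the formal negative charge. The second molecule is an unsaturated aldehyde with a trans double bond between C5 and C7: C5 carries the formyl group and one hydrogen, and C7 carries the ethyl group and one hydrogen. As drawn, the diazo carbon C3 is joined to C5, the alkene carbon with the formyl group, and the terminal nitrogen N2 is joined to C7, the alkene carbon with the ethyl group. The central nitrogen N6 takes part in neither new bond. At the transition state the reacting atoms C3, N6, N2, C7 and C5 form a ring of five atoms, and the formyl group's carbonyl there is s-trans to the reacting C5-C7 double bond. The product is a neutral five-membered ring of three carbons and two nitrogens, with a double bond between N2 and N6. C3 now bears the methyl group, C5 the formyl group and C7 the ethyl group, each beside one hydrogen, and each of these three carbons is drawn as a stereocentre. The geometries come from B3LYP-D3(BJ)/def2-SVP; the barriers, electronic energies in the gas phase, count from the separated molecules. Between B3LYP/def2-SVP and B3LYP-D3(BJ)/def2-SVP this step's barrier moves by -7.8 kcal/mol: from 15.7 kcal/mol to 7.9 kcal/mol. For that change the class's median is -8.4 kcal/mol over 633 steps computed alike; eight of ten lie between -10.2 kcal/mol and -6.8 kcal/mol; this step lies inside that span. The barrier at B3LYP/def2-SVP with the class's median added came within 1.8 kcal/mol of the barrier at B3LYP-D3(BJ)/def2-SVP in eight of ten or more of these steps: allow for as much on a next step of the class. Held against this step: the sum, 7.3 kcal/mol, lies 0.6 kcal/mol from the barrier at B3LYP-D3(BJ)/def2-SVP, 7.9 kcal/mol: inside the allowance.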